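`[Pd+:5](<-[OH:6][B-:1]1([c:2]2ccc(F)cc2)OCCO1)(<-[P:3](c1ccccc1)(c1ccccc1)c1ccccc1)[c:4]1csc2c1sc(c2C1CC1)C(=O)O`

A: Through this step the fused pair of thiophene rings stays on C4, with its cyclopropyl group and its carboxylic acid, and the five-membered ring made of two oxygens and an ethylene bridge stays on B1.

B: The whole step reads `[Pd+:5](<-[OH:6][B-:1]1([c:2]2ccc(F)cc2)OCCO1)(<-[P:3](c1ccccc1)(c1ccccc1)c1ccccc1)[c:4]1csc2c1sc(c2C1CC1)C(=O)O>>[Pd:5]([c:2]1ccc(cc1)F)([c:4]1c2c(c(C3CC3)c(C(=O)O)s2)sc1)(<-[P:3](c1ccccc1)(c1ccccc1)c1ccccc1)<-[OH:6][B:1]1OCCO1`.

A: As drawn, the step is a transmetalation from a bound boronate.

B: Pd5 holds C4 by a plain bond and takes P3 and O6 by arrows. The drawing puts a positive charge on Pd5 and a negative charge on B1, and both charges are gone on the other side.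

A: The coordinates and energies were produced by the neural network potential OrbMol v2.

B: Let us read the neighbours. P3 belongs to triphenylphosphine. O6 carries a hydrogen and links Pd5 to B1, which also holds the two ring oxygens and, through C2, a phenyl ring with fluorine at the far end from C2.

A: That fluorophenyl ring is the group that travels. Pd5-C2 forms and C2-B1 breaks.

B: The drawing leaves questions open. Where does C2 sit relative to Pd5 at the start?

A: C2 already touches Pd5 at the start, though the drawing shows no bond between the two. The angle Pd5-C2-B1 passes from 85° in the starting form to 76° at the top of the barrier. Pd5-C2 comes to 2.12 Å at the top of the barrier, against 2.31 Å in the starting form and 2.03 Å in the final form. In the starting form C2-B1 is 1.65 Å, at the top of the barrier 2.03 Å.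

B: What arrangement does Pd5 take at the saddle?

A: At the top of the barrier the four atoms on Pd5 pair off, C2 across from P3 and O6 across from C4.

B: Do P3 and O6 keep their hold on Pd5 as the ring arrives?

A: Pd5-P3 is 2.25 Å in the starting form, 2.31 Å at the top of the barrier and 2.38 Å in the final form. In the starting form Pd5-O6 is 2.12 Å, at the top of the barrier 2.15 Å.

B: And what becomes of B1 once the ring has left?

A: In the end drawing B1 holds three oxygens and nothing else. In the starting form the total of the angles between the oxygens at B1 is 328°, at the top of the barrier 344°, in the final form 360°. B1-O6 is 1.53 Å in the starting form, 1.46 Å at the top of the barrier and 1.39 Å in the final form.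

B: Before the energies, a word on their origin. The potential was built to copy ωB97M-V/def2-TZVPD.

A: Then let us take the energies in order.

B: Energies are gas-phase electronic energy, counted from the starting form.

A: The path crosses a saddle point 11.4 kcal/mol above the start.

B: A single initial conformer stands behind the barrier.

A: How do the two ends compare?

B: End minus start is 0.8 kcal/mol, too little to call one the lower.

A: And what comes before the starting form?

B: This is one step of the cycle, from a complex treated as formed.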